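The reactant `Oc1c[cH:6][n:3][nH]1` is a five-membered ring that holds two adjacent nitrogen atoms and three carbon atoms. One nitrogen carries a hydrogen and is joined to the carbon that bears the hydroxyl group. The other nitrogen, N3, carries no hydrogen and is joined to C6, a ring carbon with the hydrogen H6. With labels the reactant reads `Oc1c[cH:6][n:3][nH]1`, and the product is drawn as `O[c+]1c[c-:6][nH:3][nH]1`. In the product both nitrogen atoms carry a hydrogen, C6 has none and is drawn with a negative formal charge, and the hydroxyl-bearing carbon is drawn with a positive one. Two bonds change. N3-H6 forms. C6-H6 breaks. The atoms N3, H6 and C6 make up a ring of three atoms at the transition state, so the hydrogen moves between two directly bonded neighbours.

From the structures one would expect a costly passage. The forecaster reasoned that the hydrogen would be poorly bonded to both atoms in the three-centre arrangement, and that nothing in the ring could relieve this. The forecaster held that the hydroxyl group would do next to nothing for the barrier. It reasoned that the bond from carbon to hydrogen should stretch and bend away before the hydrogen could bond to nitrogen, so the breaking was expected to come before the forming. The forecaster pictured a single continuous passage that would hold no intermediate and no plateau. The forecaster argued that the step should cost much energy overall, so the transition state was expected to be late.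

Two conventions are needed for the walk along the path: energies are given in electronic energy at B3LYP-D3(BJ)/def2-SVP in the gas phase, unless something else is named, and a barrier is counted from the minimum at the reactant end of the path. In addition, the bond orders are of Wiberg's kind, in the IAO basis. The place to look at the start of the stretch is the position of H6 between its two partners: at 1% of the stretch of the path in which the bonds change the electronic energy at B3LYP-D3(BJ)/def2-SVP in the gas phase is 45.4 kcal/mol above the minimum at the reactant end of the path, with N3-H6 at 1.65 Å (bond order 0.04), C6-H6 at 1.13 Å (0.89). What to look at next is the top of the profile. There the calculation gives a barrier of 79.0 kcal/mol in electronic energy above the minimum at the reactant end of the path at B3LYP-D3(BJ)/def2-SVP in the gas phase. A single-point energy on the same geometries gives a barrier of 76.6 kcal/mol in electronic energy above the minimum at the reactant end of the path at ωB97M-V/def2-TZVP//B3LYP-D3(BJ)/def2-SVP in the gas phase. On the height, the blind forecast of 75.0 kcal/mol for the barrier in electronic energy above the minimum at the reactant end of the path at B3LYP-D3(BJ)/def2-SVP in the gas phase came out 4.0 kcal/mol too low.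

Where on the stretch does this top lie? The calculation shows that the transition state lies at 54% of the stretch of the path in which the bonds change. On the position, the blind forecast that the transition state would be late does not hold: judged by how far the bond changes have come, the transition state is central. How are the two bond changes spaced along the stretch? The calculation finds that C6-H6 reaches half of its change at 48% of the stretch of the path in which the bonds change, and that N3-H6 reaches half of its change at 51% of that stretch. On the sequence, the blind forecast that C6-H6 would change before N3-H6 along the path stays open: the calculation does not settle it. On the form of the passage, the forecast that the path would run in one stage holds: along the path the bonds change in one stage.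

What remains is the product end, where the interest lies in the hold of N3 on H6 and in what is left of the contact to C6: at 92% of the stretch of the path in which the bonds change the electronic energy at B3LYP-D3(BJ)/def2-SVP in the gas phase is 66.2 kcal/mol above the minimum at the reactant end of the path, with N3-H6 at 1.05 Å (bond order 0.81), C6-H6 at 1.69 Å (0.07).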